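Start with what hangs on the reacting atoms in the drawing `C[C:4]#[N+:9][N-:6]c1ccccc1.C[C:8]#[C:7]CO>>C[c:4]1[n:9][n:6](-c2ccccc2)[c:7](CO)[c:8]1C`. In `C[C:4]#[N+:9][N-:6]c1ccccc1` a methyl group sits on C4 and a phenyl group sits on N6, while N9 stands between them in the chain and carries no group of its own. N9 is joined to C4 by a triple bond and to N6 by a single bond. The drawing puts a formal plus charge on N9 and a formal minus charge on N6. In `C[C:8]#[C:7]CO` the triple bond runs between C8 and C7. C8 carries a methyl group and C7 carries a hydroxymethyl group, whose oxygen stands one carbon away from C7.

The step drawn here, read from left to right, is a 1,3-dipolar cycloaddition of a nitrile imine to an alkyne.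

The product `C[c:4]1[n:9][n:6](-c2ccccc2)[c:7](CO)[c:8]1C` is a five-membered ring with two neighbouring nitrogen atoms. The two ends of the alkyne carry different groups, so the drawing has to say which end meets which: here C8 meets C4 and C7 meets N6. Two bonds form. C4-C8 joins the carbon end of the chain to the alkyne carbon with the methyl group, and N6-C7 joins the nitrogen with the phenyl group to the alkyne carbon with the hydroxymethyl group. No bond breaks: C4-N9 and C8-C7 are triple bonds on the left of the arrow, and both stay in place as links of the ring on the right.

Now read round the product. C4 bears its methyl group and is bonded to N9. N9 is bonded to N6, which keeps its phenyl group. N6 is bonded to C7, which keeps the hydroxymethyl group. C7 is bonded to C8, which keeps its methyl group, and C8 is bonded back to C4. The methyl groups therefore stand on neighbouring ring atoms, and the hydroxymethyl group stands next to the nitrogen with the phenyl group. The formal charges on N9 and N6 are gone from the product as drawn. The hydroxyl group takes part in none of the bond changes. Along the path from the complex of the two molecules to the ring, C4-C8 and N6-C7 are the bonds to look at.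

At B3LYP-D3(BJ)/def2-SVP in the gas phase: electronic energies, counted from the complex of the two partners; a bond's progress is the share made of its change in Wiberg bond order between the path's two ends. The barrier comes to 11.3 kcal/mol, the reaction energy to -93.1 kcal/mol. The saddle point has C4-C8 at 2.23 Å (bond order 0.26) and N6-C7 at 2.58 Å (bond order 0.15). At the saddle point the two forming bonds have come 16% of their way on the mean; its class, 149 steps computed alike, has a median of 15%, with eight of ten from 13% to 17%: this step lies at the upper edge of that span. Of these steps the half with a reaction energy of -107.9 kcal/mol or under has its saddle points at a median of 14%, the other half at 16%: in this class the two halves do not part clearly; this step is of the less downhill half. Taken class by class, 87 classes computed alike: the classes' saddle points lie at a median of 27% in the third with the most downhill median reaction energies (-107.9 kcal/mol to -31.5 kcal/mol), 39% in the middle third, 51% in the third at the uphill end (-9.5 kcal/mol to +39.7 kcal/mol); this step's class, at -107.9 kcal/mol, belongs to the first third; for related steps textbooks know this direction, the more downhill the earlier the saddle point, as the Hammond postulate.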